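`COC(OC)c1cccc(-[c:1]2[n:6][s:2][c:8](=O)[o:3]2)c1`

Keep your eye on two bonds, C1-O3 and S2-C8, as you read this step: `COC(OC)c1cccc(-[c:1]2[n:6][s:2][c:8](=O)[o:3]2)c1>>COC(OC)c1cccc([C:1]#[N+:6][S-:2])c1.O=[C:8]=[O:3]`. As drawn, from left to right, this step is a loss of carbon dioxide from a 1,3,4-oxathiazol-2-one to a nitrile sulfide.

What breaks? C1-O3 breaks, and S2-C8 breaks. And what is made? You find no bond between new partners on the product side: every pair of atoms bonded on the right is already bonded on the left. Two bonds do change in the drawing. C8-O3 rises to a double bond, and C1-N6 stands as a triple bond on the product side.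

Now look at the left side, where you have one molecule, `COC(OC)c1cccc(-[c:1]2[n:6][s:2][c:8](=O)[o:3]2)c1`, drawn with no formal charges. It is a benzene ring with two groups meta to each other: a dimethoxymethyl group and a five-membered ring. Where does that ring join the benzene ring? At C1, which is also bonded to N6 and O3. N6 is bonded to S2, S2 to C8, and C8 to O3, which closes the ring. C8 also carries a carbonyl oxygen, an atom without a label.

What do you have on the right? Two molecules. The small one is carbon dioxide, `O=[C:8]=[O:3]`, with C8 in the middle, O3 on one side and the carbonyl oxygen on the other. The large one is the nitrile sulfide, `COC(OC)c1cccc([C:1]#[N+:6][S-:2])c1`, where an open chain of C1, N6 and S2 stands on the benzene ring. N6 carries a formal positive charge and S2 a formal negative charge, and S2 ends the chain with N6 as its one partner.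

A reaction energy is the difference between the separate, relaxed molecules of the two sides; electronic energies in the gas phase are used throughout; one set of geometries, optimised at B3LYP-D3(BJ)/def2-SVP, serves both levels. This step's reaction energy is 9.5 kcal/mol at B3LYP/def2-SVP and 14.4 kcal/mol at B3LYP-D3(BJ)/def2-SVP: the reaction energy shifts by +4.9 kcal/mol. For this class (261 counted steps), shifts run from +4.5 kcal/mol to +5.3 kcal/mol in eight cases of ten, with a median of +4.8 kcal/mol; this step is among those counted and lies inside that span. On a further step of the class, the class's rule gives its reaction energy at B3LYP-D3(BJ)/def2-SVP as the one at B3LYP/def2-SVP plus 4.8 kcal/mol; the margin is 0.5 kcal/mol, as far as that span reaches from the median; the margin tells how well the one level can stand in for the other in this class, not how accurate either is. Applied to this step, the rule turns 9.5 kcal/mol into 14.3 kcal/mol (plus 4.8 kcal/mol); the calculation at B3LYP-D3(BJ)/def2-SVP has 14.4 kcal/mol; 0.1 kcal/mol apart, inside the margin.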